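Look at the two molecules as drawn, with your attention on the atoms that will react. The alkyne is `C[C:4]#[C:8]c1ccccn1`: C4 carries a methyl group, C8 carries a pyridyl ring, and a triple bond joins C4 to C8. Its partner is `[CH:2]#[N+:6][CH2-:9]`. What sits at its ends? C2 bears one hydrogen and is triply bonded to N6, which has a formal positive charge. C9 is a methylene end with a formal negative charge.

How can these two molecules meet? C2 and C9 must each find one alkyne carbon, and there are two ways to do that. On path 2, C2-C8 forms and C9-C4 forms: `[CH:2]#[N+:6][CH2-:9].C[C:4]#[C:8]c1ccccn1>>C[C:4]1=[C:8](c2ccccn2)[CH:2]=[N:6][CH2:9]1`. On path 1, C2-C4 forms and C9-C8 forms: `[CH:2]#[N+:6][CH2-:9].C[C:4]#[C:8]c1ccccn1>>C[C:4]1=[C:8](c2ccccn2)[CH2:9][N:6]=[CH:2]1`. Either way a five-membered ring closes, and you can tell the products apart by the neighbour of the methylene carbon. In `CC1=C(c2ccccn2)C=NC1` that carbon is bonded to the ring carbon with the methyl group. In `CC1=C(c2ccccn2)CN=C1` it is bonded to the ring carbon with the pyridyl group.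

What would you expect from the structures alone? The forecaster reasoned that C9 would be the nucleophilic end of the partner, probably mistakenly, since in a simple nitrile ylide that end is usually the nitrile carbon, here C2. The forecaster reasoned that the empty orbital of the alkyne would put its larger coefficient on the carbon remote from the ring. The forecaster thought that C9 would attack C4 and that C2 would meet C8. The forecaster argued that charge developing on C8 would be stabilized by the pyridine ring, while charge on C4 would have no such help. The forecaster expected that path 2 would have the lower barrier. The forecaster judged that a definite gap would separate the two barriers.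

Unless something else is named, an energy here is an electronic energy at ωB97M-V/def2-TZVP on geometries from B3LYP-D3(BJ)/def2-SVP in the gas phase, and a barrier is counted from the separated molecules. On the order of the two paths: the blind forecast that path 2 would have the lower barrier does not hold: the barrier in electronic energy above the separated molecules at ωB97M-V/def2-TZVP//B3LYP-D3(BJ)/def2-SVP in the gas phase on path 1, 8.2 kcal/mol, is lower than that on path 2, 10.4 kcal/mol. The blind forecast of 2.5 kcal/mol for the gap by which path 2 would lie below the other, both barriers taken in electronic energy above the separated molecules at ωB97M-V/def2-TZVP//B3LYP-D3(BJ)/def2-SVP in the gas phase, came out 4.7 kcal/mol too large.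

Now follow each path to its transition state. On path 2 the reacting atoms form a ring of five atoms there. How far apart do the forming bonds stand? C2-C8 at the transition state of path 2, 2.38 Å, is shorter than C9-C4, 2.62 Å. Turn to path 1 and ask the same thing. C9-C8 at the transition state of path 1, 2.47 Å, is longer than C2-C4, 2.40 Å.

The verdict on the two paths comes next. Path 1 is favoured over path 2, of the paths computed. In the calculation, the barrier in electronic energy above the separated molecules at ωB97M-V/def2-TZVP//B3LYP-D3(BJ)/def2-SVP in the gas phase of path 1 lies 2.2 kcal/mol below that of path 2.

Where do the two transition states stand on the way to the products? You need a measure for how far a bond has come: by bond order is meant the Wiberg bond order in the IAO basis, at B3LYP-D3(BJ)/def2-SVP. The transition state is early in both paths. Does either forming bond get a start on path 2? At the transition state of path 2, C2-C8 and C9-C4 are about equally far along. And on path 1? At the transition state of path 1, C2-C4 and C9-C8 are about equally far along. Side by side, the two paths are about the same in the mean share of their change in bond order that the two forming bonds have made and the synchronicity, all at the transition state.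

What about the products? The reaction energy in electronic energy between the separate, relaxed molecules of the two sides at ωB97M-V/def2-TZVP//B3LYP-D3(BJ)/def2-SVP in the gas phase on path 2, -95.6 kcal/mol, and that on path 1, -95.9 kcal/mol, are about the same. One further pair of barriers remains for you to compare. The barrier in electronic energy above the separated molecules at B3LYP-D3(BJ)/def2-SVP in the gas phase on path 1, 5.5 kcal/mol, is lower than that on path 2, 7.7 kcal/mol.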